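How far along its path does the saddle point lie in this step, `O=[C:9]([CH:5]=[N+:8]=[N-:7])[CH2:4]CCc1ccccc1>>[N:7]#[N:8].O=[C:9]=[CH:5][CH2:4]CCc1ccccc1`, and which bonds have to change on the way?

Start with the bonds, read off the labels: C4-C5 forms, C4-C9 breaks and C5-N8 breaks. That makes one new carbon-carbon bond and two bonds lost, one between carbons and one between carbon and nitrogen. As drawn, from left to right, this step is a Wolff rearrangement.

Now take the molecules one at a time. The reactant, `[N-:7]=[N+:8]=[CH:5][C:9](=O)[CH2:4]CCc1ccccc1`, is a diazo ketone. C9 is its carbonyl carbon: it bears the oxygen and is bonded to C5 on one side and C4 on the other. C5 is the diazo carbon, which carries one hydrogen and is bonded to N8. N8 has the formal positive charge, and N7, the terminal nitrogen, has the formal negative charge. C4 is a methylene carbon, the start of a chain of three methylene groups that ends on a phenyl ring, a six-membered ring of carbons.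

Two products stand on the right. One is `[N:7]#[N:8]`, the nitrogen molecule, made of N7 and N8. The other is `O=C=CCCCc1ccccc1`, a ketene, which holds all the carbons of the reactant and its oxygen.

Compare the two sides atom by atom. In the ketene, C9 bears only the oxygen and C5, and C9-C5 rises to a double bond. N8-N7 ends as the triple bond of the nitrogen molecule. C5 has given up its nitrogen and now bears C4 beside its hydrogen, so the chain with its phenyl ring has moved from C9 to C5. The oxygen stays on C9 on both sides of the arrow, and each hydrogen stays on its carbon as drawn. The group that moves is attached through C4, a carbon that bears only hydrogen and carbon. At the reacting atoms, then, the step bears one hydrogen on C5, two hydrogens and the next methylene group of the chain on C4, and the oxygen on C9.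

Counted from the minimum at the reactant end of the path, the energies are electronic, at B3LYP-D3(BJ)/def2-SVP in the gas phase; how far a bond has come is measured by the share made of its change in Wiberg bond order from end to end of the path. 43.6 kcal/mol is the barrier, -21.2 kcal/mol the reaction energy. The saddle point in numbers: C4-C5 2.24 Å (bond order 0.17), C4-C9 1.60 Å (bond order 0.80) and C5-N8 2.25 Å (bond order 0.18). On the mean the three forming and breaking bonds have come 40% of their way at the saddle point; the 90 steps of its class computed alike show a median of 40%, eight of ten between 39% and 41%: this step lies at that median. These steps split at their median reaction energy, -23.2 kcal/mol: the more downhill half has its saddle points at a median of 40%, the other half at 40%: in this class the two halves do not part clearly; this step is of the less downhill half. Three classes, computed alike and ordered by their median reaction energies, each with that median and, behind it, the median of how far the bonds have come at its saddle points: 205 steps of the kind a 1,3-dipolar cycloaddition of a nitrile sulfide to an alkyne: -75.4 kcal/mol, 18%; this step's own class, 90 steps: -23.2 kcal/mol, 40%; 632 steps of the kind an electrocyclic ring opening of a cyclobutenone to a vinylketene: -1.5 kcal/mol, 59%. On the same geometries the more reliable ωB97M-V/def2-TZVP gives this step a barrier of 33.2 kcal/mol and a reaction energy of -30.8 kcal/mol. At ωB97M-V/def2-TZVP the median reaction energy for this step's class would be about -33 kcal/mol in place of -23.2 kcal/mol. At ωB97M-V/def2-TZVP the median reaction energy for the 1,3-dipolar cycloaddition of a nitrile sulfide to an alkyne would be about -83 kcal/mol in place of -75.4 kcal/mol.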